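The forecaster thought first that selenium would hold its oxygen loosely and that its bond to carbon would be long and weak. The step under discussion is `CC(=O)c1ccc(/[CH:5]=[CH:1]/[CH2:8][Se@@:3](C)=[O:7])cc1>>CC(=O)c1ccc([C@@H:5]([CH:1]=[CH2:8])[O:7][Se:3]C)cc1`. The step drawn here, read from left to right, is a [2,3]-sigmatropic rearrangement of an allylic sulfoxide or selenoxide (the Mislow-Evans type).

The drawn structures can be read as follows. In the reactant, C5 carries an aryl ring with an acetyl group para to the chain, C5 and C1 are joined by a double bond, and C8 is the methylene end of the allyl unit. C8 is bonded to Se3, which also carries a methyl group and the oxygen O7. In the product, O7 is bonded to both C5 and Se3, and Se3 retains its methyl group. Thus C5-O7 forms and C8-Se3 breaks in the same step, while C5-C1 drops to a single bond, C1-C8 rises to a double bond and Se3-O7 drops to a single bond. At the transition state, the reacting atoms Se3, O7, C5, C1 and C8 form a ring of five atoms.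

The forecaster concluded that this shift should be easy. It reasoned that the aryl ring on C5 would stabilize any partial positive character at that carbon as the oxygen approached. It also reasoned that the para acetyl group would damp that help. The forecaster argued that a selenium-oxygen single bond plus a carbon-oxygen bond would be more stable than a polar selenium-oxygen double bond plus a carbon-selenium bond. The step should therefore run downhill, and its transition state should come early along the path. The forecaster expected a barrier that would let the rearrangement proceed readily. The forecaster expected the new C5-O7 contact to be still long at the transition state and C8-Se3 to be only moderately stretched.

The discussion now turns to the height of the climb, and the terms of the comparison need stating. The level is ωB97M-V/def2-TZVP//B3LYP-D3(BJ)/def2-SVP in the gas phase, the energies are given in free energy (harmonic, 1 atm) and a barrier is counted from the reactant at its lowest located minimum, unless something else is named. For this step, the calculation gives a barrier that comes to 16.3 kcal/mol above the reactant at its lowest located minimum, in free energy (harmonic, 1 atm) at ωB97M-V/def2-TZVP//B3LYP-D3(BJ)/def2-SVP in the gas phase. The blind forecast of 15.0 kcal/mol for the barrier in free energy (harmonic, 1 atm) above the reactant at its lowest located minimum at ωB97M-V/def2-TZVP//B3LYP-D3(BJ)/def2-SVP in the gas phase turned out 1.3 kcal/mol too low, which counts as a hit. Between the two ends of the step stands a -12.3 kcal/mol reaction energy between the reactant and the product, each at its lowest located minimum, in free energy (harmonic, 1 atm) at ωB97M-V/def2-TZVP//B3LYP-D3(BJ)/def2-SVP in the gas phase. In the calculation, the path has a single stage.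

The geometry comes next, beginning with the new bond. The product carries C5-O7 measuring 1.43 Å at the product end of the path. The optimised structure has C5-O7 measuring 2.12 Å at the transition state. The forecast of 2.15 Å for C5-O7 turned out 0.03 Å too long, which counts as a hit.

The bond to selenium is the other drawn change. The path opens with C8-Se3 measuring 2.05 Å at the reactant end of the path. It then reaches C8-Se3 measuring 2.60 Å at the transition state. The forecast of 2.45 Å for C8-Se3 turned out 0.15 Å too short, which counts as a hit.

The remaining numbers describe the atoms and bonds of the ring. Bond orders are Wiberg bond orders in the IAO basis and charges are IAO charges, at B3LYP-D3(BJ)/def2-SVP. Selenium appears as Se3 with a charge of 1.08 e at the reactant end of the path and then as Se3 with a charge of 0.72 e at the transition state. The oxygen appears as O7 with a charge of -0.86 e at the reactant end of the path and then as O7 with a charge of -0.71 e at the transition state. Within the ring, the computed structure has a C1-C8 bond order of 1.51, a C5-C1 bond order of 1.39 and an Se3-O7 bond order of 1.17.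

How far have the two drawn bonds come? They carry a C5-O7 bond order of 0.32 and a C8-Se3 bond order of 0.34. C5-O7 has covered 31% of the way to its product bond order, and C8-Se3 has covered 56% of the way to its product bond order. The two forming and breaking bonds have made 43% of their change in bond order on average. At the transition state, C8-Se3 is further along than C5-O7. The blind forecast that the transition state would be early does not hold: this is a central transition state.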